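In `COC(=O)c1ccc([C@@H:2]2[CH:8]=[CH:4][CH2:3][S@@:7](=O)[O:6]2)cc1`, C2 carries one hydrogen and an aryl ring whose para position holds a methyl ester group. C2 is also bonded to the ring oxygen O6 and to the alkene carbon C8. O6 is bonded to the sulfur S7, which bears a second oxygen outside the ring and is joined to the methylene carbon C3. C3 is attached to the alkene carbon C4, and C4 is double-bonded to C8. So the ring as drawn has six members: C2, C8, C4, C3, S7 and O6. Both C2 and S7 are stereocentres as drawn.

The reaction as drawn is `COC(=O)c1ccc([C@@H:2]2[CH:8]=[CH:4][CH2:3][S@@:7](=O)[O:6]2)cc1>>COC(=O)c1ccc(/[CH:2]=[CH:8]\[CH:4]=[CH2:3])cc1.O=[S:7]=[O:6]`. The ring comes apart into two molecules: sulfur dioxide, made of S7, O6 and the oxygen outside the ring, and a diene whose chain runs C2, C8, C4, C3. Read around the ring from S7, each ring bond changes: C3-S7 breaks, C3-C4 rises to a double bond, C4-C8 drops to a single bond, C8-C2 rises to a double bond, C2-O6 breaks and O6-S7 rises to a double bond. The alkene of the ring thus ends as the central single bond of the diene. The ester-bearing aryl ring stays on C2, and none of its bonds changes. The diene is drawn with this aryl ring and C4 on the same side of the C8-C2 double bond, and neither C2 nor S7 remains a stereocentre. At the saddle point the reacting atoms form a ring of six atoms, and the shape is endo.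

Each number in a solvent rests on single points at the gas-phase geometries, in electronic energy at B3LYP-D3(BJ)/def2-SVP, and is set against the gas phase; the barrier is counted from the minimum at the reactant end of the path; up to 0.5 kcal/mol counts as about the same. For this ring opening the calculation gives a barrier of 20.2 kcal/mol in the gas phase. With the conductor-like model, acetonitrile raises the barrier by 0.4 kcal/mol; toluene raises it by 0.2 kcal/mol: both count as about the same as in the gas phase. With SMD, acetonitrile raises the barrier by 0.6 kcal/mol; toluene raises it by 0.3 kcal/mol: the second counts as about the same as in the gas phase. For each solvent the two continuum models, the conductor-like one and SMD, give barriers within 0.5 kcal/mol of each other. Charges are IAO charges. The labelled atoms are the four chain carbons C2, C8, C4 and C3, the ring oxygen O6 and the sulfur S7: C3-S7 and C2-O6 break, C3-C4, C8-C2 and O6-S7 rise to double bonds, and C4-C8 drops to a single bond. The labelled atoms bear about as much charge, whatever its sign, at the transition state as at the reactant end of the path. Take 100 steps computed alike whose labelled atoms bear about as much charge, signs aside, at the transition state: acetonitrile in the conductor-like model lowers the barrier in 46 of them, leaves it about the same in 36 and raises it in 18; this step is among the 36 with about the same barrier; in SMD acetonitrile raises this step's barrier.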